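Student: If I quote a barrier for this alkynyl transfer from an alcohol to an imine, how much does the number depend on the level at which it is taken?

Tutor: Let us start with what the drawn structures tell us. The imine `[H]/[N:1]=[CH:4]\C` has a double bond between N1 and C4; N1 bears one hydrogen, and C4 bears one hydrogen and a methyl group. The alcohol `C#[C:9][CH:6](C)[OH:5]` has a carbon, C6, that carries four different things: a methyl group, a hydrogen, the hydroxyl oxygen O5 with its hydrogen H5, and C9, the inner carbon of a terminal alkyne. The products are `C[CH:6]=[O:5]` and `C#[C:9][CH:4](C)[NH2:1]`.

Now compare the two sides bond by bond. C6-C9 breaks and C9-C4 forms, so the alkynyl group changes its carbon partner. O5-H5 breaks and H5-N1 forms, so the hydroxyl hydrogen ends on nitrogen. C6-O5 rises to a double bond, which gives the aldehyde, and C4-N1 drops to a single bond, which gives the amine. Follow the atoms round: N1, C4, C9, C6, O5, H5 and back to N1. At the saddle point the reacting atoms form a ring of six atoms.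

The saddle point and the minima on both sides were optimised at B3LYP-D3(BJ)/def2-SVP in the gas phase; every other level is a single point on those geometries. What is open, then? How high is the barrier at the geometry's own level, what does each other level give for it, and what for the reaction energy?

One convention before any energy: barriers are counted from the separated molecules; unless something else is named they are given in electronic energy, in the gas phase, at B3LYP-D3(BJ)/def2-SVP.

For the geometry's own level the calculation finds a barrier in electronic energy above the separated molecules at B3LYP-D3(BJ)/def2-SVP in the gas phase that comes to 30.4 kcal/mol. With it comes a reaction energy of -9.2 kcal/mol in electronic energy between the separate, relaxed molecules of the two sides at B3LYP-D3(BJ)/def2-SVP in the gas phase.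

Next, the level of the same basis set whose name lacks the dispersion term. Here the step has a barrier in electronic energy above the separated molecules at B3LYP/def2-SVP//B3LYP-D3(BJ)/def2-SVP in the gas phase that comes to 36.5 kcal/mol. As for the shift, in electronic energy in the gas phase, the change from B3LYP-D3(BJ)/def2-SVP to B3LYP/def2-SVP//B3LYP-D3(BJ)/def2-SVP raises the barrier, counted from the separated molecules, by 6.1 kcal/mol. The two sides are separated by a reaction energy of -8.9 kcal/mol in electronic energy between the separate, relaxed molecules of the two sides at B3LYP/def2-SVP//B3LYP-D3(BJ)/def2-SVP in the gas phase.

Then come the two levels with the other basis set. The single points yield a barrier in electronic energy above the separated molecules at M06-2X/def2-TZVP//B3LYP-D3(BJ)/def2-SVP in the gas phase that comes to 41.1 kcal/mol, beside a reaction energy of -7.0 kcal/mol in electronic energy between the separate, relaxed molecules of the two sides at M06-2X/def2-TZVP//B3LYP-D3(BJ)/def2-SVP in the gas phase. Against the geometry's own level, in electronic energy in the gas phase, the change from B3LYP-D3(BJ)/def2-SVP to M06-2X/def2-TZVP//B3LYP-D3(BJ)/def2-SVP raises the barrier, counted from the separated molecules, by 10.6 kcal/mol.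

The remaining level returns a barrier in electronic energy above the separated molecules at ωB97M-V/def2-TZVP//B3LYP-D3(BJ)/def2-SVP in the gas phase that comes to 41.8 kcal/mol, and a reaction energy of -7.9 kcal/mol in electronic energy between the separate, relaxed molecules of the two sides at ωB97M-V/def2-TZVP//B3LYP-D3(BJ)/def2-SVP in the gas phase. In electronic energy in the gas phase, the change from B3LYP-D3(BJ)/def2-SVP to ωB97M-V/def2-TZVP//B3LYP-D3(BJ)/def2-SVP raises the barrier, counted from the separated molecules, by 11.4 kcal/mol.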